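`COC(=O)[N-:4]/[N+:2](C)=[N:1]/C.COC(=O)[CH:8]=[CH2:9]>>COC(=O)[N:4]1[N:2](C)[N:1](C)[CH2:9][C@@H:8]1C(=O)OC`

`COC(=O)[N-:4]/[N+:2](C)=[N:1]/C.C[Se][CH:8]=[CH2:9]>>COC(=O)[N:4]1[N:2](C)[N:1](C)[CH2:9][C@H:8]1[Se]C`

The two reactions shown share their class: either one, taken from left to right as drawn, is a 1,3-dipolar cycloaddition of an azimine to an alkene.

One group changes between the two, and it stands on C8: a methoxycarbonyl group in the methoxycarbonyl member, a methylseleno group in the methylseleno member. Left-hand side of the methoxycarbonyl member: the azimine `COC(=O)[N-:4]/[N+:2](C)=[N:1]/C` and the alkene `COC(=O)[CH:8]=[CH2:9]`. Left-hand side of the methylseleno member: that same azimine and the alkene `C[Se][CH:8]=[CH2:9]`. The azimine is an open chain of three nitrogens with N2 in the middle, N4 and N1 at the ends, a formal negative charge on N4, a formal positive charge on N2, and a double bond N1-N2. Each alkene has its double bond between C8 and the methylene end C9. Right-hand side, one molecule each: `COC(=O)[N:4]1[N:2](C)[N:1](C)[CH2:9][C@@H:8]1C(=O)OC` for the methoxycarbonyl member, `COC(=O)[N:4]1[N:2](C)[N:1](C)[CH2:9][C@H:8]1[Se]C` for the methylseleno member. Each holds a ring of five atoms, N4, N2, N1, C9 and C8, and the formal charges are gone. Two bonds form in both members, N1-C9 and N4-C8, and no atom leaves. C9-C8 drops to a single bond, and N1-N2 drops to a single bond. The varied group sits directly on C8 on both sides, an atom whose bonds change, attached through its carbonyl carbon in the methoxycarbonyl member and through selenium in the methylseleno member. On the right-hand side C8 is the ring carbon between N4 and C9.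

Reaction energies are ranked with their signs, the more negative being the lower, and not ranked at 1.0 kcal/mol or less apart; neither the kind of energy nor the medium changes: each number is an electronic reaction energy in the gas phase; at neither level is a structure relaxed again: reactants and products stand as optimised at B3LYP-D3(BJ)/def2-SVP; right-hand side less left-hand side, taken between the separate, relaxed molecules of the two sides: that is either member's reaction energy.

At B3LYP-D3(BJ)/def2-SVP the reaction energy of the methoxycarbonyl member is -46.7 kcal/mol and that of the methylseleno member -46.2 kcal/mol: too close to call, the difference being 0.5 kcal/mol.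

The methoxycarbonyl member's reaction energy at ωB97M-V/def2-TZVP amounts to -48.6 kcal/mol, the methylseleno member's to -47.2 kcal/mol; the two differ by 1.4 kcal/mol, with the methoxycarbonyl member the lower.

The difference, the methylseleno member's reaction energy less the methoxycarbonyl member's, is itself a reaction energy: that of a formal exchange, the methylseleno member's reaction run forwards and the methoxycarbonyl member's run backwards.

On going from B3LYP-D3(BJ)/def2-SVP to ωB97M-V/def2-TZVP the reaction energy of the methoxycarbonyl member shifts by -1.9 kcal/mol, the one of the methylseleno member by -1.0 kcal/mol: the difference goes from +0.5 kcal/mol to +1.4 kcal/mol, a change of 0.9 kcal/mol.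

In this class, where 289 pairs of 214 reactions are counted, a reaction energy shifts by 1.4 kcal/mol in the median, a difference by 0.8 kcal/mol (sizes only); eight in ten differences change by 1.4 kcal/mol at most; for the 224 pairs that can be ranked at B3LYP-D3(BJ)/def2-SVP, the ranking at ωB97M-V/def2-TZVP is the same in 203, reversed in none and too close to call in 21; this pair is one of the pairs counted for the class.

Given a further pair from this class, no correction is applied: the difference at B3LYP-D3(BJ)/def2-SVP is taken over at ωB97M-V/def2-TZVP, and eight times out of ten that misses by 1.4 kcal/mol or less; of the 224 ranked pairs the ranking survives in 203; one reaction energy alone shifts by 1.4 kcal/mol in the median, more than the 0.8 kcal/mol of a difference but short of double; the 1.4 kcal/mol reflects how the differences scatter, not how accurate either level is.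

In this pair the difference changes by 0.9 kcal/mol, within the rule's 1.4 kcal/mol; the call is too close at B3LYP-D3(BJ)/def2-SVP; at ωB97M-V/def2-TZVP the lower reaction energy belongs to the methoxycarbonyl member.

How often such an estimate holds was counted on some computed cases of the class; for further cases it may hold less often.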